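Which groups sit at the reacting atoms? The step as drawn is `F[C:7]F.C[C:3](C)=[CH:2]Cl>>C[C:3]1(C)[C:7](F)(F)[C@@H:2]1Cl`. Its left side holds two separate molecules. In the carbene `F[C:7]F`, C7 carries two fluorine atoms and has no other bond. In the alkene `C[C:3](C)=[CH:2]Cl`, the double bond C3-C2 joins a carbon bearing two methyl groups, C3, to a carbon bearing one chlorine atom and one hydrogen, C2.

As drawn, from left to right, this step is an addition of a singlet carbene to an alkene (cyclopropanation).

Which bonds are new on the right side? Two bonds form, C7-C3 and C7-C2, and both end at the one carbon C7. No bond breaks as drawn. C3-C2 drops to a single bond.

What stands on the right side? One molecule, `C[C:3]1(C)[C@@H:2](Cl)[C:7]1(F)F`, whose ring has three members, all of them carbon: C3, C7 and C2. C7 has two bonds in the carbene and four in the product. C2 is drawn with a defined configuration, the one ring carbon with four different groups on it.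

Energies, geometries and harmonic frequencies alike come from B3LYP-D3(BJ)/def2-SVP, gas phase; for both reaction energies the reactant side's energy is taken off the product side's: a difference between the separate, relaxed molecules of the two sides; the class is one in which two molecules become one; 298.15 K, every species an ideal gas at 1 atm. A correction of +16.8 kcal/mol leads from this step's reaction energy of -50.9 kcal/mol in electronic energy to -34.1 kcal/mol in free energy. By itself the entropy term is +13.7 kcal/mol: of two molecules' translation and rotation only one molecule's is left in the product; the rest of the correction, +3.1 kcal/mol, is zero-point energy and thermal enthalpy. For the 22,021 computed steps of whatever class in which two molecules become one, the largest with 28 non-hydrogen atoms, the middle one of the corrections is +18.1 kcal/mol; four in five stay between +16.1 kcal/mol and +19.7 kcal/mol; so a step of no known class is estimated by its electronic reaction energy plus 18.1 kcal/mol, with 2.0 kcal/mol as the margin. That count is mostly of cycloadditions, though, and a whole class of any kind can lie outside its margin, often at about 15 kcal/mol. In this class by itself 134 steps are counted: a median correction of +16.7 kcal/mol, with four in five from +16.1 kcal/mol to +17.2 kcal/mol; the step told here stands inside that range. The finer rule puts the reaction energy in free energy of a further step of the class at its electronic reaction energy plus 16.7 kcal/mol, margin 0.6 kcal/mol, as far as that range reaches from the median; the margins told here describe the correction's spread, not the reaction energy's accuracy. Worked on this step, the rule by the count of molecules gives -32.8 kcal/mol; computed: -34.1 kcal/mol; 1.3 kcal/mol apart, inside the count's margin of 2.0 kcal/mol. By the class's rule the estimate is -50.9 kcal/mol plus 16.7 kcal/mol, or -34.2 kcal/mol: a gap of 0.1 kcal/mol to the computed -34.1 kcal/mol, inside that rule's margin of 0.6 kcal/mol; the nearer estimate is the class's.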